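Two reactions stand side by side: the cyanomethyl member, `CS[C:7](=[S:9])[O:4][CH2:6][CH2:1]CC#N>>CS[C:7]([SH:9])=[O:4].N#CC[CH:1]=[CH2:6]`, and the cyclopropyl member, `CS[C:7](=[S:9])[O:4][CH2:6][CH2:1]C1CC1>>CS[C:7]([SH:9])=[O:4].C1CC1[CH:1]=[CH2:6]`. Taken from left to right as drawn, the one reaction is a Chugaev elimination and so is the other.

The single change between the two structures is the group on C1: a cyanomethyl group in the cyanomethyl member, a cyclopropyl group in the cyclopropyl member. In each member the left-hand side is one molecule, in which C7 carries a methylthio group, a double bond to S9 and a single bond to O4; O4 is joined to C6, and C6 to C1, which bears H1 and the varied group. The right-hand side of each member is two molecules. One, common to both members, holds C7, O4, S9 and H1; the other is the alkene built on C1 and C6. In both members H1-S9 is the new bond, while H1-C1 and C6-O4 are lost. C1-C6 rises to a double bond, O4-C7 rises to a double bond, and C7-S9 drops to a single bond. The varied group sits directly on C1 on both sides, and so on an atom whose bonds change: on the left a saturated carbon bearing H1, on the right an alkene carbon. In the cyanomethyl member a methylene carbon separates the cyano group from C1.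

The reaction energies compared are electronic ones, from the single level B3LYP-D3(BJ)/def2-SVP; the same structures, those optimised in the gas phase, are used in both media; one definition serves both members: right-hand side less left-hand side, taken between the separate, relaxed molecules of the two sides; reaction energies are ranked with their signs, the more negative being the lower, and not ranked at 1.0 kcal/mol or less apart. The reaction energies in the gas phase are 16.0 kcal/mol (the cyanomethyl member) and 13.0 kcal/mol (the cyclopropyl member): a difference of 3.0 kcal/mol, and the cyclopropyl member lies lower. For the reaction energy in a conductor-like polarizable continuum model of acetonitrile the calculation returns 15.6 kcal/mol for the cyanomethyl member and 12.0 kcal/mol for the cyclopropyl member, so that the cyclopropyl member lies 3.6 kcal/mol lower. Subtracting the cyanomethyl member's reaction energy from the cyclopropyl member's gives the energy of a formal exchange: the cyclopropyl member's reaction forwards, the cyanomethyl member's backwards. As the medium changes, the cyanomethyl member's reaction energy shifts by -0.4 kcal/mol, the cyclopropyl member's by -1.0 kcal/mol; the difference reads -3.0 kcal/mol in the gas phase and -3.6 kcal/mol in the conductor-like model of acetonitrile and so changes by 0.6 kcal/mol. Within the class (75 counted pairs from 92 reactions), by size, reaction energies shift by 0.9 kcal/mol in the median and differences change by 0.5 kcal/mol; eight in ten differences change by no more than 1.0 kcal/mol; for the 61 pairs that can be ranked in the gas phase, the ranking in the conductor-like model of acetonitrile is the same in 57, reversed in none and too close to call in 4; this pair was itself counted. On a further pair from this class, carry the difference in the gas phase over unchanged; eight times out of ten the difference in the conductor-like model of acetonitrile lies within 1.0 kcal/mol of that; the ranking is kept in 57 of 61 ranked pairs; the 0.5 kcal/mol of a difference compares with 0.9 kcal/mol for a reaction energy on its own: larger, though not double; the accuracy of the continuum model is not what these counts test. The rule, applied to this pair, misses by 0.6 kcal/mol, within the 1.0 kcal/mol allowed; the ranking is the same both times: the cyclopropyl member lies lower in the gas phase and in the conductor-like model of acetonitrile.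

How often such an estimate holds was counted on some computed cases of the class; for further cases it may hold less often.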